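The bonds at stake can be read from the drawn step, `C[C@@:1]1(c2ccncc2)[CH:6]=[CH:3][O:5]1>>C/[C:1](c1ccncc1)=[CH:6]/[CH:3]=[O:5]`. O5-C1 breaks, and it is the one bond on the list that is lost outright. C6-C1 rises to a double bond. O5-C3 rises to a double bond as well, and C3-C6 drops to a single bond. The reactant is drawn as a four-membered ring holding one oxygen, and the product is an open chain ending in an aldehyde.

The step drawn here, read from left to right, is a four-electron ring opening of a 2H-oxete.

Which groups sit on the reacting atoms? C1 carries a methyl group and a pyridine ring, joined through the carbon opposite the ring nitrogen. C3 and C6 carry one hydrogen each.

How far must O5-C1 stretch to reach the transition state? The calculation has O5-C1 measuring 1.49 Å at the reactant end of the path, and then O5-C1 measuring 2.06 Å at the transition state. That structure has a single imaginary frequency of 543i cm-1.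

How far has each bond travelled by then? Here by bond order is meant the Wiberg bond order in the IAO basis, by charge the IAO charge. The breaking bond shows an O5-C1 bond order of 0.43 at the transition state. O5-C1 has covered 57% of the way to its product bond order. The three remaining bonds show an O5-C3 bond order of 1.37, a C6-C1 bond order of 1.16 and a C3-C6 bond order of 1.53.

Where on the path does this structure lie, and how do the bonds share the path? This is a central transition state, and along the path the bonds change in one stage.

Does O5 take up electrons as its link to C1 stretches? The oxygen carries -0.38 e on O5 at the reactant end of the path and -0.45 e on O5 at the transition state. The carbon at the other end of that bond carries 0.25 e on C1 at the reactant end of the path and 0.25 e on C1 at the transition state.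

How high is the climb? Barriers are counted from the minimum at the reactant end of the path; unless something else is named they are given in electronic energy, in the gas phase, at B3LYP-D3(BJ)/def2-SVP. The step needs a barrier in electronic energy above the minimum at the reactant end of the path at B3LYP-D3(BJ)/def2-SVP in the gas phase that comes to 22.7 kcal/mol.

And where does the step end? The open chain lies at the end of the path, with a -25.6 kcal/mol reaction energy in electronic energy between the minima at the two ends of the path at B3LYP-D3(BJ)/def2-SVP in the gas phase.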